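Three bonds have to be made and two have to be broken in `CS(=O)(=O)[C:4](C)=[CH2:2].C[C:10](=[O:3])[O:7][OH:6]>>CS(=O)(=O)[C@:4]1(C)[CH2:2][O:6]1.C[C:10]([OH:3])=[O:7]`: C2-O6, C4-O6 and H6-O3 form, O6-H6 and O6-O7 break.

What does the alkene bring? In `[CH2:2]=[C:4](C)S(C)(=O)=O` C2 is a terminal methylene, and C4 carries a methyl group and a methylsulfonyl group, with sulfur bonded straight to C4. C2-C4 is the one carbon-carbon double bond among the reactants.

Which atom of the peroxy acid ends up on that bond? In `C[C:10](=[O:3])[O:7][OH:6]` the chain runs from C10 through O7 to O6, and H6 is bonded to O6. O6 is the atom that gains bonds to both C2 and C4. O6-O7 breaks and O6-H6 breaks, so O6 ends bonded to carbon alone, and C2-C4 drops to a single bond.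

What ring results? The epoxide `C[C@@:4]1(S(C)(=O)=O)[CH2:2][O:6]1` is a three-membered ring of C2, C4 and O6. C4 still carries the methyl and methylsulfonyl groups, and it is drawn with one configuration.

Where does H6 go? H6-O3 forms at O3, the carbonyl oxygen of the same peroxy acid. C10-O3 drops to a single bond and C10-O7 rises to a double bond. The two oxygens on C10 have traded roles: O3 is the hydroxyl oxygen of `C[C:10](=[O:7])[OH:3]` and O7 is its carbonyl oxygen.

What is left untouched? The methyl group on C10, the two groups on C4 and the two hydrogens on C2 are carried through as drawn. Two neutral molecules go in, two neutral molecules come out, and all of these changes belong to the same step.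

Each number in a solvent rests on single points at the gas-phase geometries, in electronic energy at B3LYP-D3(BJ)/def2-SVP, and is set against the gas phase; the barrier is counted from the complex of the two partners; up to 0.5 kcal/mol counts as about the same.

The calculation finds a barrier of 20.8 kcal/mol in the gas phase.

Acetonitrile lowers the barrier by 0.8 kcal/mol in the conductor-like model and lowers it by 0.3 kcal/mol in SMD: the second counts as about the same as in the gas phase.

Toluene lowers the barrier by 0.4 kcal/mol in the conductor-like model and lowers it by 0.1 kcal/mol in SMD: both count as about the same as in the gas phase.

In the conductor-like model the barrier comes out about the same in acetonitrile and in toluene: 0.4 kcal/mol apart.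

Charges are IAO charges.

The named atoms are C2 and C4 of the alkene, O6 and O7 of the peroxide link, H6 on O6, and C10 and O3 of the carbonyl group; at them C2-O6, C4-O6 and H6-O3 form, O6-H6 and O6-O7 break, C2-C4 and C10-O3 each drop to a single bond, and C10-O7 rises to a double bond.

At the transition state the named atoms bear about as much charge, signs aside, as at the reactant end of the path: within 0.10 e.

Take the 8,461 steps computed alike whose named atoms bear about as much charge, signs aside, at the transition state, within 0.10 e: in every 100 of them acetonitrile in the conductor-like model lowers the barrier in 54, leaves it about the same in 33 and raises it in 13; this step is among the 54 with the lower barrier; in SMD acetonitrile leaves this step's barrier about the same.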